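`N#C[C:9]1(C#N)[CH2:3][N:2]1c1c(F)c(F)c(F)c(F)c1F>>N#C[C-:9](C#N)[N+:2](c1c(F)c(F)c(F)c(F)c1F)=[CH2:3]`

`N#C[C:9]1(C#N)[CH2:3][N:2]1c1cc(F)cc(F)c1>>N#C[C-:9](C#N)[N+:2](c1cc(F)cc(F)c1)=[CH2:3]`

As drawn, from left to right, either reaction is a ring opening of an aziridine to an azomethine ylide.

Same in the pentafluorophenyl member and the 3,5-difluorophenyl member: the core. Each reactant is a three-membered ring of one nitrogen and two carbons. Reading the labels, the ring atoms are N2, C3 and C9. C3 is a methylene carbon with two hydrogens. C9 carries two cyano groups and has no hydrogen. N2 carries a benzene ring, bound through one of its carbons. In both reactions one bond breaks: C9-C3, the ring bond opposite N2. No atoms that were apart become bonded. N2-C3 rises to a double bond as drawn. The third ring bond is drawn single on both sides.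

Now the one change. In the pentafluorophenyl member the benzene ring on N2 has fluorine on all five remaining carbons. In the 3,5-difluorophenyl member it has fluorine on the two meta carbons and hydrogen on the two ortho carbons and the para carbon. This group stands directly on N2, an atom of the three-membered ring that is bonded to both ends of the breaking bond and is itself one end of the new double bond.

Each product is an open chain. C3 is a methylene end, double-bonded to N2, which bears the formal plus charge and the fluorinated benzene ring. C9 bears the formal minus charge and the two cyano groups.

Gaps of 1.0 kcal/mol or less are left uncalled; each structure is the one optimised in the gas phase, with the solvent model added by a single-point calculation; electronic energy and the level B3LYP-D3(BJ)/def2-SVP apply to every barrier here; the two barriers have the same kind of zero: the reactant at its lowest located minimum.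

In the gas phase the barrier is 29.2 kcal/mol for the pentafluorophenyl member and 24.9 kcal/mol for the 3,5-difluorophenyl member: the 3,5-difluorophenyl member has the lower barrier, by 4.3 kcal/mol.

In a conductor-like polarizable continuum model of acetonitrile, the pentafluorophenyl member has a barrier of 26.1 kcal/mol and the 3,5-difluorophenyl member one of 22.8 kcal/mol; the 3,5-difluorophenyl member's is the lower by 3.3 kcal/mol.

Set against the gas phase, the conductor-like model of acetonitrile moves the pentafluorophenyl member's barrier by -3.1 kcal/mol and the 3,5-difluorophenyl member's by -2.1 kcal/mol; the 3,5-difluorophenyl member's barrier less the pentafluorophenyl member's makes a gap of -4.3 kcal/mol before the change and of -3.3 kcal/mol after, a move of 1.0 kcal/mol.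

With 90 pairs of 50 reactions of this class counted, a barrier's move has a median size of 2.1 kcal/mol, a gap's move one of 0.2 kcal/mol, and eight of ten gaps move by no more than 0.4 kcal/mol; among the 16 pairs with a called gap in the gas phase the order is the same in the conductor-like model of acetonitrile for 14, the other way round for none and too close to call for 2; the count takes in this pair too.

Where a further pair of the class comes in, carry the gap over from the gas phase to the conductor-like model of acetonitrile unchanged and allow 0.4 kcal/mol, which covers eight cases of ten; against a gap's 0.2 kcal/mol, a barrier's own median move is 2.1 kcal/mol: twice as much or more; the 0.4 kcal/mol comes from the spread of the gaps' moves and says nothing of the error of the continuum model.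

For this pair the gap's move is 1.0 kcal/mol: beyond the 0.4 kcal/mol that covers eight cases of ten; and the order stands: the lower barrier is the 3,5-difluorophenyl member's in the gas phase and in the conductor-like model of acetonitrile.

How often such an estimate holds was counted on some computed cases of the class; for further cases it may hold less often.

On the same geometries the more reliable ωB97M-V/def2-TZVP gives gas-phase barriers of 38.5 kcal/mol for the pentafluorophenyl member and 33.3 kcal/mol for the 3,5-difluorophenyl member.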